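`N#CC1C[O:2][CH2:3]1`

What has to happen to the bonds in this step? Two bonds at one carbon, C3-H3a and C3-H3b, break, and a new bond H3a-H3b forms between the two departing hydrogen atoms. The reactant is `N#CC1C[O:2][CH2:3]1`, a four-membered ring with one oxygen atom, O2, next to C3, and with a cyano group on the ring carbon on the other side of C3. The products are `[H][H]` and `N#C[C@H]1C[O+:2]=[C-:3]1`. In the drawing of the ring product C3 bears a negative formal charge and O2 a positive one, and O2-C3 rises to a double bond. At the saddle point the reacting atoms C3, H3a and H3b form a ring of three atoms.

What must be known before any height can be quoted? A barrier is a barrier at some level, counted from some starting point. The convention of this text is as follows: barriers are counted from the minimum at the reactant end of the path; unless something else is named they are given in electronic energy, in the gas phase, at B3LYP-D3(BJ)/def2-SVP. The saddle point and the minima on both sides of it were optimised at that level, and every other level enters as a single point on those geometries.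

How high is the climb at the geometry's own level? The calculation gives a barrier in electronic energy above the minimum at the reactant end of the path at B3LYP-D3(BJ)/def2-SVP in the gas phase that comes to 88.8 kcal/mol. What is left when the dispersion term is taken away? Then the calculation gives a barrier in electronic energy above the minimum at the reactant end of the path at B3LYP/def2-SVP//B3LYP-D3(BJ)/def2-SVP in the gas phase that comes to 89.6 kcal/mol. And what does a change of both functional and basis set give? Here the calculation gives a barrier in electronic energy above the minimum at the reactant end of the path at M06-2X/def2-TZVP//B3LYP-D3(BJ)/def2-SVP in the gas phase that comes to 95.0 kcal/mol.

Where does the step end in energy? At the geometry's own level the calculation gives a reaction energy of 77.8 kcal/mol in electronic energy between the minima at the two ends of the path at B3LYP-D3(BJ)/def2-SVP in the gas phase. The next level in the same order gives a reaction energy of 77.5 kcal/mol in electronic energy between the minima at the two ends of the path at B3LYP/def2-SVP//B3LYP-D3(BJ)/def2-SVP in the gas phase. The third level gives a reaction energy of 76.9 kcal/mol in electronic energy between the minima at the two ends of the path at M06-2X/def2-TZVP//B3LYP-D3(BJ)/def2-SVP in the gas phase.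

How much does the barrier move from level to level? As for dispersion, at B3LYP-D3(BJ)/def2-SVP, in electronic energy, the D3(BJ) dispersion term moves the barrier, counted from the minimum at the reactant end of the path, by 0.8 kcal/mol, which counts as about the same. As for the third level, in electronic energy in the gas phase, the change from B3LYP-D3(BJ)/def2-SVP to M06-2X/def2-TZVP//B3LYP-D3(BJ)/def2-SVP raises the barrier, counted from the minimum at the reactant end of the path, by 6.1 kcal/mol.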